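What happens at the reacting atoms of this step, and what does the calculation say about its barrier?

Start with the groups on those atoms, which you can read straight off the drawing: `C[N-:5][N+:8]#[C:9]c1ccc(F)cc1.C[C:2]#[CH:4]>>C[n:5]1[n:8][c:9](-c2ccc(F)cc2)[cH:4][c:2]1C`.

As drawn, from left to right, this step is a 1,3-dipolar cycloaddition of a nitrile imine to an alkyne.

Take `C[N-:5][N+:8]#[C:9]c1ccc(F)cc1` atom by atom. N5 carries a methyl group and the formal negative charge. N8 carries the formal positive charge and has no substituent. C9 is joined to N8 by a triple bond and carries a phenyl ring, with fluorine para to the ring carbon bonded to C9. In `C[C:2]#[CH:4]`, the triple bond lies between C2, which carries a methyl group, and C4, which carries a hydrogen.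

Two bonds form: C9-C4 and N5-C2. The product, `C[n:5]1[n:8][c:9](-c2ccc(F)cc2)[cH:4][c:2]1C`, has a new ring of five atoms, in which the methyl groups on N5 and C2 stand on neighbouring atoms. C9-N8 and C4-C2, each drawn triple in its reactant, are ring bonds in the product, and the drawing of the product has no formal charges.

A barrier is counted from the separated molecules; the level is B3LYP-D3(BJ)/def2-SVP throughout, and the kind of energy is electronic; the structures are the gas-phase ones throughout, and a solvent model is laid on them in single-point calculations.

In the gas phase this step's barrier is 5.3 kcal/mol; in a conductor-like polarizable continuum model of toluene it is 6.3 kcal/mol: the change of medium shifts the barrier by +1.0 kcal/mol.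

Across the 341 steps counted in this class, the barrier shifts by a median of +1.2 kcal/mol, in eight of ten steps by +0.8 kcal/mol to +1.7 kcal/mol; this step, itself counted, lies within that span.

Turning to a further step of this class, the class's rule gives that step's barrier in the conductor-like model of toluene as the one in the gas phase plus 1.2 kcal/mol, the margin being 0.5 kcal/mol, the span's greatest distance from the median; such a margin leaves the continuum model's own error aside.

This step's barrier by the rule is 5.3 kcal/mol plus 1.2 kcal/mol, which is 6.5 kcal/mol; in the conductor-like model of toluene the calculation finds 6.3 kcal/mol; the gap, 0.2 kcal/mol, lies inside the margin; with nothing added the gap would be 1.0 kcal/mol.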